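Start with the groups around the four-membered ring, and keep the reaction as drawn in front of you: `C=[C:3]1[O:4][C:8](=O)[C@:6]1(C)C(F)F>>C=[C:3]=[O:4].C[C:6](C(F)F)=[C:8]=O`. The step drawn here, read from left to right, is a [2+2] cycloreversion of a 4-alkylidene beta-lactone to two ketenes.

What sits on the reacting atoms? C6 carries a methyl group and a difluoromethyl group, whose carbon bears two fluorines and one hydrogen, and C6 is the one stereocentre of the reactant. Its ring neighbour C3 carries a methylene group, joined by a double bond outside the ring. C8, the other ring neighbour of C6, carries a carbonyl oxygen. O4 is the ring oxygen, joined to C3 and to C8. You can walk the ring from C3 to O4, on to C8, on to C6 and back to C3, and you will meet no hydrogen on any of these four atoms.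

Which bonds change? Two bonds break, and they share no atom: C6-C3 breaks, and C8-O4 breaks. The other two ring bonds stay, and each gains order: C6-C8 rises to a double bond, and O4-C3 rises to a double bond. The substituents stay on the atoms that carry them in the reactant.

And what comes apart? The ring is gone, and two molecules stand in its place. In the smaller ketene, C3 bears its methylene group and a new double bond to O4. In the other, C6 bears the methyl and difluoromethyl groups and a new double bond to C8, which keeps its carbonyl oxygen.

Gas phase, electronic energies, barriers from the reactant at its lowest located minimum; the geometries come from B3LYP-D3(BJ)/def2-SVP. From B3LYP/def2-SVP to B3LYP-D3(BJ)/def2-SVP this step's barrier goes from 49.5 kcal/mol to 48.3 kcal/mol: by -1.2 kcal/mol. Of its class 55 steps are computed alike: for them that move has a median of -1.3 kcal/mol, and eight of ten lie between -1.8 kcal/mol and -0.9 kcal/mol: this step lies inside that span. Add the class's median to a barrier at B3LYP/def2-SVP: in eight of ten or more of these steps the sum lay within 0.5 kcal/mol of the barrier at B3LYP-D3(BJ)/def2-SVP; on a next step of the class allow for as much. For this step the sum is 48.2 kcal/mol and the barrier at B3LYP-D3(BJ)/def2-SVP 48.3 kcal/mol: 0.1 kcal/mol apart, within the allowance; without the median added the miss is 1.2 kcal/mol; this step is one of the 55 steps counted.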